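What has to happen to the bonds in `C[Si](C)(C)C[C:4]1=[CH:7][CH2:5][C:1](=[O:3])[C@@H:2]1C>>C[Si](C)(C)C/[C:4](=[CH:2]/C)[CH:7]=[CH2:5].[C-:1]#[O+:3]`, and what can we say about the barrier of this step?

The bonds that have to be broken are C2-C1 and C5-C1, the two ring bonds of the carbonyl carbon C1. The step drawn here, read from left to right, is a cheletropic loss of carbon monoxide from a cyclic ketone to a diene.

Take the reactant. It is a cyclic ketone with a five-membered ring. Going round that ring from the carbonyl carbon, we meet C1, then C2, C4, C7 and C5, and C5 closes back on C1. C1 carries O3 as its carbonyl oxygen. C2 is a stereocentre: it bears a methyl group and one hydrogen. C4 bears a trimethylsilylmethyl group and is joined by a double bond to C7, which bears one hydrogen. C5 is a methylene group. Each end of the C4-C7 double bond is bonded to one of the two carbons attached to C1: C4 to C2, and C7 to C5.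

Now the changes. As C2-C1 and C5-C1 break, C1 departs with O3 as carbon monoxide, drawn with a triple bond between C1 and O3, a negative formal charge on C1 and a positive one on O3. The remaining four carbons of the ring, C2, C4, C7 and C5, now form an open chain. In it, C2-C4 rises to a double bond, C7-C5 rises to a double bond, and C4-C7 drops to a single bond. This open-chain diene has the methyl group and one hydrogen on C2, the trimethylsilylmethyl group on C4, and a methylene end at C5.

Geometries from B3LYP-D3(BJ)/def2-SVP; on them electronic energies in the gas phase, barriers from the reactant at its lowest located minimum. This step's barrier is 57.6 kcal/mol at B3LYP/def2-SVP and 57.0 kcal/mol at B3LYP-D3(BJ)/def2-SVP: it moves by -0.6 kcal/mol. That move has a median of -1.1 kcal/mol in its class (378 steps computed alike) and runs from -1.8 kcal/mol to -0.6 kcal/mol in eight of ten: this step lies at the upper edge of that span. The barrier at B3LYP/def2-SVP with the class's median added came within 0.7 kcal/mol of the barrier at B3LYP-D3(BJ)/def2-SVP in eight of ten or more of these steps: allow for as much on a next step of the class. On this step itself 57.6 kcal/mol with the median added gives 56.5 kcal/mol, 0.5 kcal/mol from the 57.0 kcal/mol at B3LYP-D3(BJ)/def2-SVP: within that allowance.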